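Problem as set: for `C[C:8]#[CH:6].C[CH2:2][O:5]N>>C/[C:8](=[CH:6]/[O:5]N)[CH2:2]C`, how high is the barrier, and which of the two new bonds, O5-C6 or C2-C8, is further along at the transition state? The convention for the answer: barriers are counted from the separate reactants, each as the data set optimised it on its own; unless something else is named they are given in electronic energy, in the gas phase, at B3LYP-D3/TZVP. The saddle point and the energies, at B3LYP-D3/TZVP, come from the RGD1 data set, which assigned the saddle point to this reaction with a trained classifier and reports no path followed from it at a DFT level; ours, on the data set's geometries, are the bond orders and charges, at B3LYP-D3(BJ)/def2-SVP.

Solution, from the drawn structures. The reactants are the alkyne `[CH:6]#[C:8]C` and the alkoxyamine `C[CH2:2][O:5]N`. C6 is the terminal alkyne carbon and C8 the internal one, which carries a methyl group. C2 is the methylene carbon of the ethyl group, bonded to O5, and O5 carries the amino group. In the product `C[CH2:2]/[C:8](C)=[CH:6]\[O:5]N` the ethyl group sits on C8 and the oxygen on C6. Between the two pictures C2-O5 breaks, C2-C8 forms and O5-C6 forms. The triple bond C8-C6 drops to a double bond. The four reacting atoms C2, O5, C6 and C8 make a ring of four atoms at the saddle point, and the product side is one molecule.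

What kind of barrier goes with that? The forecaster reasoned that adding a single bond across a triple bond through a four-membered ring is an arrangement that orbital symmetry disfavours. It reasoned that such a ring would be electronically poor, so the barrier should be very high. The forecaster thought the amino group would weaken the carbon-oxygen bond somewhat through lone-pair repulsion, and it thought this would give the breaking bond some polar character. The forecaster judged that this help would not change the overall expectation for the barrier.

For the climb the calculation gives a barrier of 67.6 kcal/mol in electronic energy at B3LYP-D3/TZVP in the gas phase (above the separate reactants, each as the data set optimised it on its own). On the barrier: the blind forecast of 58.0 kcal/mol for the barrier in electronic energy at B3LYP-D3/TZVP in the gas phase (above the separate reactants, each as the data set optimised it on its own) came out 9.6 kcal/mol too low. For the two sides the calculation gives a reaction energy in electronic energy at B3LYP-D3/TZVP in the gas phase (between the molecules of the two sides, each as the data set optimised it on its own) that comes to -39.0 kcal/mol. For the way back it gives a reverse barrier in electronic energy at B3LYP-D3/TZVP in the gas phase (above the product as the data set optimised it on its own) that comes to 106.6 kcal/mol.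

Now the geometry of the ring. The forecaster reasoned that the oxygen lone pair would open the attack on the terminal carbon. It therefore expected the oxygen-carbon contact to be the tighter of the two new ones. The carbon-carbon contact was expected to be the longer one, with the old carbon-oxygen bond stretched.

The saddle point of the calculation shows 2.61 Å for C2-C8 and 1.46 Å for O5-C6 and 1.99 Å for C2-O5 at the transition state. On the carbon-carbon distance: the forecast of 2.25 Å for C2-C8 came out 0.36 Å too short. On the oxygen-carbon distance: the forecast of 2.05 Å for O5-C6 came out 0.59 Å too long.

Distances alone do not say how far a bond has changed, so I turn to bond orders. Note to self on what these mean: charges are IAO charges and bond orders are Wiberg bond orders in the IAO basis, at B3LYP-D3(BJ)/def2-SVP on the data set's geometries. The calculation gives an O5-C6 bond order of 0.84 at the transition state and a C2-C8 bond order of 0.37. As shares of each bond's change: O5-C6 stands at 83% of its change in bond order, and C2-C8 stands at 36% of its change in bond order. For the breaking bond, C2-O5 stands at 61% of its change in bond order. The former triple bond shows a C8-C6 bond order of 2.00. On the ring as a whole: the three forming and breaking bonds have made 60% of their change in bond order on average, and the calculation gives a synchronicity of 0.80 at the transition state. On where the saddle point stands: this is a late transition state.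

In short: a barrier of 67.6 kcal/mol in electronic energy at B3LYP-D3/TZVP in the gas phase (above the separate reactants, each as the data set optimised it on its own); O5-C6 further along than C2-C8 at the transition state.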